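Take nothing on trust, and begin with the bonds: two have to be made and one broken in `C[C:7]#[CH:2].c1ccc2c(c1)O[B:6]([Cl:5])O2>>C/[C:7](=[CH:2]/[B:6]1Oc2ccccc2O1)[Cl:5]`, where C2-B6 and C7-Cl5 form and B6-Cl5 breaks. The step drawn here, read from left to right, is a haloboration of an alkyne, boron and the halogen adding to one side over four centres.

Check the drawing atom by atom. In `C[C:7]#[CH:2]` C7 bears the methyl group and C2 bears the hydrogen. In `c1ccc2c(c1)O[B:6]([Cl:5])O2` B6 holds Cl5 and two ring oxygens. In `C/[C:7](=[CH:2]/[B:6]1Oc2ccccc2O1)[Cl:5]` C7 holds Cl5 and the methyl group, C2 holds B6 and its hydrogen, and C2-C7 is drawn as a double bond where the left side has a triple one. The labels leave no room on who goes where: Cl5 has to travel from B6 to C7, and B6 has to end up on C2, the carbon with the hydrogen. B6 keeps both of its oxygens. Four atoms take part, then: C2, C7, B6 and Cl5.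

How high the barrier lies and how the bond changes are shared out along the way stay open; the drawing is silent on both, and a sceptic puts them to the calculation. Its terms need stating: unless something else is named, barriers are counted from the complex of the two partners and given in electronic energy, in the gas phase, at B3LYP-D3(BJ)/def2-SVP. For the bonds, by bond order is meant the Wiberg bond order in the IAO basis, by charge the IAO charge.

Where do C2-B6 and C7-Cl5 stand at a point on the climb? In the calculation, at 25% of the stretch of the path in which the bonds change, the electronic energy at B3LYP-D3(BJ)/def2-SVP in the gas phase is 23.7 kcal/mol above the complex of the two partners, with C2-B6 at 1.82 Å (bond order 0.50), C7-Cl5 at 2.69 Å (0.06), B6-Cl5 at 1.87 Å (0.91).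

Where does the transition state lie? On this path, the transition state comes at 38% of the stretch of the path in which the bonds change. How high is that saddle point? The calculation gives a barrier that comes to 27.3 kcal/mol in electronic energy above the complex of the two partners at B3LYP-D3(BJ)/def2-SVP in the gas phase. Beside it stands a barrier that comes to 31.1 kcal/mol in electronic energy above the complex of the two partners at ωB97M-V/def2-TZVP//B3LYP-D3(BJ)/def2-SVP in the gas phase. How far have the bonds come there? Judged by how far the bond changes have come at the transition state, 45% on average (under 40% early, over 60% late), the transition state is central; the per cent of the stretch says where it lies on the way, which is another measure.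

Do the two new bonds change together or one after the other? Along the path C7-Cl5 lags behind C2-B6. By how much? C2-B6 has made half of its change by 27% of the stretch of the path in which the bonds change, while C7-Cl5 has made half of its change by 46% of that stretch. And what of B6-Cl5, the bond that has to break? Along the path B6-Cl5 and C7-Cl5 change together. The path runs in one stage.

Has Cl5 really gone over from B6 to C7? On the computed path, at 99% of the stretch of the path in which the bonds change, the electronic energy at B3LYP-D3(BJ)/def2-SVP in the gas phase is 10.4 kcal/mol below the complex of the two partners, with C2-B6 at 1.55 Å (bond order 0.97), C7-Cl5 at 1.77 Å (0.99), B6-Cl5 at 2.82 Å (0.06). The path goes on beyond the point at 99% of that stretch: the energy there is still 6.3 kcal/mol above the minimum at the product end of the path. For the whole step the calculation has a -16.7 kcal/mol reaction energy in electronic energy between the minima at the two ends of the path at B3LYP-D3(BJ)/def2-SVP in the gas phase.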